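Question: by which of four orientations does acetaldehyde add across the diene of methylcyclopentadiene, and how high is each barrier?

The diene `C[C:6]1=[CH:5][CH:2]=[CH:9]C1` is a five-membered ring. Its two diene ends are C6 and C9. C6 carries a methyl group, C9 carries a hydrogen, and both are joined to the ring methylene. The inner diene atoms are C5 and C2. The partner `C[CH:1]=[O:4]` offers its carbonyl group, with a methyl group on C1 and nothing on O4.

In the two meta paths the new bonds are C9-C1 and C6-O4, as in `C[C:6]1=[CH:5][CH:2]=[CH:9]C1.C[CH:1]=[O:4]>>C[C@@:6]12C[C@@H:9]([CH:2]=[CH:5]1)[C@H:1](C)[O:4]2`. In the two ortho paths the new bonds are C6-C1 and C9-O4, as in `C[C:6]1=[CH:5][CH:2]=[CH:9]C1.C[CH:1]=[O:4]>>C[C@@:6]12C[C@@H:9]([CH:2]=[CH:5]1)[O:4][C@@H:1]2C`. In all four, the reacting atoms form a ring of six atoms at the transition state. Each pairing comes in an exo and an endo shape, which gives the products `C[C@@H]1O[C@@]2(C)C=C[C@@H]1C2` (exo meta), `C[C@H]1O[C@@H]2C=C[C@@]1(C)C2` (exo ortho), `C[C@@H]1O[C@@H]2C=C[C@@]1(C)C2` (endo ortho) and `C[C@H]1O[C@@]2(C)C=C[C@@H]1C2` (endo meta).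

The forecaster reasoned that the methyl group on C6 would push electron density toward the opposite diene end, so that the carbonyl carbon should seek C9. It reasoned that the bare oxygen could reach the substituted C6 with less trouble than a methyl-bearing carbon could. The forecaster argued that positive character left on C6 would be steadied by its methyl group, and that the ortho paths would set two methyl groups side by side. Both ortho paths were therefore expected above both meta paths. The forecaster thought that the methyl group on C1 would have nothing to offer the diene, and it expected exo below endo within each pairing.

For what comes next, energies are given in electronic energy at ωB97M-V/def2-TZVP//B3LYP-D3(BJ)/def2-SVP in the gas phase, unless something else is named, and a barrier is counted from the separated molecules. On the order of the four, the blind forecast that the barriers would rise in the order the exo meta path, the endo meta path, the exo ortho path and the endo ortho path does not hold: in rising order of the barrier in electronic energy above the separated molecules at ωB97M-V/def2-TZVP//B3LYP-D3(BJ)/def2-SVP in the gas phase: the endo meta path, 18.3 kcal/mol; the exo meta path, 19.5 kcal/mol; the endo ortho path, 21.3 kcal/mol; the exo ortho path, 23.6 kcal/mol. Across the series the calculation has a range of 5.3 kcal/mol between the lowest and the highest value of the barrier in electronic energy above the separated molecules at ωB97M-V/def2-TZVP//B3LYP-D3(BJ)/def2-SVP in the gas phase in the series. Among the computed barriers, the endo meta path is favoured over the exo meta path, of the paths computed, and the barrier in electronic energy above the separated molecules at ωB97M-V/def2-TZVP//B3LYP-D3(BJ)/def2-SVP in the gas phase of the exo meta path lies 1.2 kcal/mol above that of the endo meta path. For the ortho pairing, the barrier in electronic energy above the separated molecules at ωB97M-V/def2-TZVP//B3LYP-D3(BJ)/def2-SVP in the gas phase of the endo ortho path lies 3.0 kcal/mol above that of the endo meta path, and the barrier in electronic energy above the separated molecules at ωB97M-V/def2-TZVP//B3LYP-D3(BJ)/def2-SVP in the gas phase of the exo ortho path lies 5.3 kcal/mol above that of the endo meta path.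

What sets the transition states apart? As a convention, bond orders are Wiberg bond orders in the IAO basis, at B3LYP-D3(BJ)/def2-SVP. In the endo meta case C9-C1 stands at 54% of its change in bond order at the transition state of the endo meta path, while C6-O4 stands at 35% of its change in bond order. Accordingly, C9-C1 is further along than C6-O4 at the transition state of the endo meta path. Its exo counterpart: C9-C1 stands at 54% of its change in bond order at the transition state of the exo meta path, and C6-O4 stands at 34% of its change in bond order. In the endo ortho case C6-C1 stands at 52% of its change in bond order at the transition state of the endo ortho path, and C9-O4 stands at 41% of its change in bond order. For the exo ortho case, C6-C1 stands at 52% of its change in bond order at the transition state of the exo ortho path, and C9-O4 stands at 41% of its change in bond order. The evenness of the two new bonds is expressed as a synchronicity, in rising order of the synchronicity at the transition state: the exo meta path, 0.76, and the endo meta path, 0.78, about the same; the endo ortho path, 0.88, and the exo ortho path, 0.89, about the same. As to position along the path, the transition state is central in all four paths.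

Does the reaction energy go along with the barrier here?

Among the four paths, in every pair that differs in both, the lower barrier in electronic energy above the separated molecules at ωB97M-V/def2-TZVP//B3LYP-D3(BJ)/def2-SVP in the gas phase goes with the lower reaction energy between the separate, relaxed molecules of the two sides; in two further pairs the barrier differs though the reaction energy does not.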